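`[CH:3]#[N+:6][NH-:1].COC[C:9](C)=[CH2:5]`

Let us start with the bonds. Two new bonds have to be made: C3-C5 forms, and N1-C9 forms. We have `[CH:3]#[N+:6][NH-:1]`, a chain of three heavy atoms with C3 at one end and N1 at the other, joined through N6, which is drawn with a positive formal charge while N1 carries the negative one. Opposite it we draw `COC[C:9](C)=[CH2:5]`, where C5 is the methylene end of the alkene and C9 carries a methyl group and the methoxymethyl group.

Now we follow the drawing through. C3-N6 is drawn as a triple bond on the left and as a double bond in `COC[C@:9]1(C)[NH:1][N:6]=[CH:3][CH2:5]1`. C5-C9 drops to a single bond. N1 keeps its hydrogen, and C9 ends up with four different neighbours, so a stereocentre appears there. The product as drawn holds a ring of five atoms, and the formal charges are gone. At the saddle point the reacting atoms C3, N6, N1, C9 and C5 also form a ring of five atoms.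

That is what the structures tell us. What they leave open is the energy. How high is the saddle point above the two molecules? And how does that number differ when we keep the structures and evaluate them at another level?

Before we write any energy on the board we fix our convention: energies are given in electronic energy at B3LYP-D3(BJ)/def2-SVP in the gas phase, unless something else is named, and a barrier is counted from the separated molecules. The structures were optimised there, and everything else is a single point on them.

At the geometry's own level we find a 4.7 kcal/mol barrier in electronic energy above the separated molecules at B3LYP-D3(BJ)/def2-SVP in the gas phase. For the ring closure as a whole the calculation gives a reaction energy in electronic energy between the separate, relaxed molecules of the two sides at B3LYP-D3(BJ)/def2-SVP in the gas phase that comes to -65.3 kcal/mol.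

We begin the tour with the closest relative by name. There we get a 10.7 kcal/mol barrier in electronic energy above the separated molecules at B3LYP/def2-SVP//B3LYP-D3(BJ)/def2-SVP in the gas phase. Set against our starting value, in electronic energy in the gas phase, the change from B3LYP-D3(BJ)/def2-SVP to B3LYP/def2-SVP//B3LYP-D3(BJ)/def2-SVP raises the barrier, counted from the separated molecules, by 6.1 kcal/mol.

Next we change only the basis set in the name. The saddle point now shows a 7.1 kcal/mol barrier in electronic energy above the separated molecules at B3LYP-D3(BJ)/def2-TZVP//B3LYP-D3(BJ)/def2-SVP in the gas phase. Here in electronic energy in the gas phase, the change from B3LYP-D3(BJ)/def2-SVP to B3LYP-D3(BJ)/def2-TZVP//B3LYP-D3(BJ)/def2-SVP raises the barrier, counted from the separated molecules, by 2.5 kcal/mol. The other side of the profile comes with a reaction energy in electronic energy between the separate, relaxed molecules of the two sides at B3LYP-D3(BJ)/def2-TZVP//B3LYP-D3(BJ)/def2-SVP in the gas phase that comes to -58.5 kcal/mol.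

Then we turn to a level with a different name. It yields a 6.0 kcal/mol barrier in electronic energy above the separated molecules at M06-2X/6-31G(d)//B3LYP-D3(BJ)/def2-SVP in the gas phase. For this one, in electronic energy in the gas phase, the change from B3LYP-D3(BJ)/def2-SVP to M06-2X/6-31G(d)//B3LYP-D3(BJ)/def2-SVP raises the barrier, counted from the separated molecules, by 1.3 kcal/mol.

Two levels remain on our board. For the first of them, in electronic energy in the gas phase, the change from B3LYP-D3(BJ)/def2-SVP to PBE0-D3(BJ)/def2-TZVP//B3LYP-D3(BJ)/def2-SVP raises the barrier, counted from the separated molecules, by 1.7 kcal/mol. For the second, in electronic energy in the gas phase, the change from B3LYP-D3(BJ)/def2-SVP to ωB97X-D/6-311+G(d,p)//B3LYP-D3(BJ)/def2-SVP raises the barrier, counted from the separated molecules, by 3.3 kcal/mol. Outside that comparison, for steps of this kind the more reliable ωB97M-V/def2-TZVP puts the reaction energy about 12 kcal/mol lower than B3LYP-D3(BJ)/def2-TZVP does, which would make it about -70 kcal/mol for this step.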